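How does this ether rearrange, and how high is its barrier?

Let us begin with the drawing: `C/[CH:2]=[CH:9]/[CH2:1][O:8][c:3]1cc[c:4]([N+](=O)[O-])[cH:11][cH:7]1>>C[C@H:2]([CH:9]=[CH2:1])[C@@H:7]1[C:3](=[O:8])C=C[C:4]([N+](=O)[O-])=[CH:11]1`. On the left, O8 links two parts. On one side of it lies C3, a carbon of a benzene ring. On the other side lies C1, a methylene carbon of a four-carbon chain. C1 is joined to C9, and C9 is joined by a double bond to C2, which bears the methyl group. Now the ring. C7 is a ring carbon next to C3, and it carries a hydrogen. C11 is the neighbour of C7, and C4, the next ring atom, bears the nitro group, para to the oxygen. So the nitro group stands on a reacting atom, and the methyl group does too.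

Now read the right-hand side. C2 stands on C7, and O8 has parted from the chain, so C7-C2 forms and O8-C1 breaks. The chain has turned end for end: C1, which held the oxygen, is now a free methylene end, and C2, with its methyl group, holds the ring. C1-C9 rises to a double bond, and C9-C2 drops to a single bond. O8 stays on C3, where C3-O8 rises to a double bond, which makes C3 a ketone carbon. C7 keeps its hydrogen and becomes a saturated ring carbon, as C7-C3 and C7-C11 each drops to a single bond. C11-C4 rises to a double bond, so the nitro group ends up on a double-bond carbon of a cyclohexadienone. At the transition state six of the labelled atoms, C1, C9, C2, C7, C3 and O8, form a ring with a boat shape, and C11 and C4 lie outside it.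

That is the step. Next comes its height.

Each number in a solvent rests on single points at the gas-phase geometries, in electronic energy at B3LYP-D3(BJ)/def2-SVP, and is set against the gas phase; the barrier is counted from the minimum at the reactant end of the path; up to 0.5 kcal/mol counts as about the same. For this step the calculation finds a barrier of 36.3 kcal/mol in the gas phase. For acetonitrile, the conductor-like model lowers the barrier by 3.1 kcal/mol; SMD lowers it by 2.3 kcal/mol. For toluene, the conductor-like model lowers the barrier by 1.7 kcal/mol; SMD lowers it by 0.6 kcal/mol. Acetonitrile leaves the barrier 1.4 kcal/mol below where toluene leaves it, both in the conductor-like model. Charges are IAO charges. The labelled atoms are the ring carbons C3, C7, C11 and C4, the oxygen O8 and the chain carbons C1, C9 and C2, and at them C7-C2 forms, O8-C1 breaks, C3-O8, C1-C9 and C11-C4 each rises to a double bond, and C9-C2, C7-C3 and C7-C11 each drops to a single bond. Signs aside, the labelled atoms bear 0.20 e more charge at the transition state than at the reactant end of the path. In every 100 steps computed alike whose labelled atoms bear over 0.10 e more charge, signs aside, at the transition state, acetonitrile in the conductor-like model lowers the barrier in 64, raises it in 16 and leaves it about the same in 20: this step belongs to the 64 with the lower barrier; in SMD acetonitrile lowers this step's barrier.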